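All four paths start from the same two molecules, the diene `COC/[CH:2]=[CH:5]/[CH:3]=[CH2:9]` and the dienophile `O=C/[CH:4]=[CH:6]/Cl`. In the diene, C2 carries the methoxymethyl group and C9 is the methylene end. In the dienophile, C4 carries the formyl group and C6 carries the chlorine. Two bonds form on every path, and a six-membered ring closes. C3-C5 rises to a double bond. C9-C3, C5-C2 and C6-C4 each drop to a single bond. At every transition state the reacting atoms form a ring of six atoms, with the diene s-cis.

Where does the fork lie? It lies first in which end meets which. The ortho connection forms C9-C6 and C2-C4: `COC/[CH:2]=[CH:5]/[CH:3]=[CH2:9].O=C/[CH:4]=[CH:6]/Cl>>COC[C@H:2]1[CH:5]=[CH:3][CH2:9][C@@H:6](Cl)[C@@H:4]1C=O`. The meta connection forms C9-C4 and C2-C6: `COC/[CH:2]=[CH:5]/[CH:3]=[CH2:9].O=C/[CH:4]=[CH:6]/Cl>>COC[C@@H:2]1[CH:5]=[CH:3][CH2:9][C@@H:4](C=O)[C@@H:6]1Cl`. Within one connection the same bonds form, and the paths go by the names exo and endo. The exo products are `COC[C@H]1C=CC[C@@H](Cl)[C@@H]1C=O` and `COC[C@@H]1C=CC[C@@H](C=O)[C@@H]1Cl`, the endo products `COC[C@H]1C=CC[C@H](Cl)[C@H]1C=O` and `COC[C@H]1C=CC[C@@H](C=O)[C@@H]1Cl`. What stays open is how far each new bond has come at each saddle point, how high each saddle point lies, and how the four compare.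

How far have the new bonds come on the ortho connection in its exo shape? By bond order is meant the Wiberg bond order in the IAO basis, by charge the IAO charge, at B3LYP-D3(BJ)/def2-SVP. Here the methylene end meets the carbon with the chlorine, and C9-C6 stands at 43% of its change in bond order at the transition state of the exo ortho path, while C2-C4 stands at 25% of its change in bond order.

How high does this structure lie? Energies are given in electronic energy at ωB97M-V/def2-TZVP//B3LYP-D3(BJ)/def2-SVP in the gas phase, unless something else is named, and a barrier is counted from the separated molecules. The calculation gives a barrier on the exo ortho path of 17.9 kcal/mol in electronic energy above the separated molecules at ωB97M-V/def2-TZVP//B3LYP-D3(BJ)/def2-SVP in the gas phase.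

The meta connection swaps the partners of the diene ends, and its exo shape comes next. Here C9-C4 stands at 28% of its change in bond order at the transition state of the exo meta path, while C2-C6 stands at 44% of its change in bond order. This saddle point shows a barrier on the exo meta path of 16.9 kcal/mol in electronic energy above the separated molecules at ωB97M-V/def2-TZVP//B3LYP-D3(BJ)/def2-SVP in the gas phase.

Back to the ortho connection, now in the endo shape. Here C9-C6 stands at 45% of its change in bond order at the transition state of the endo ortho path, while C2-C4 stands at 25% of its change in bond order. This structure has a barrier on the endo ortho path of 15.8 kcal/mol in electronic energy above the separated molecules at ωB97M-V/def2-TZVP//B3LYP-D3(BJ)/def2-SVP in the gas phase.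

The fourth structure joins the meta connection to the endo shape. Here C9-C4 stands at 29% of its change in bond order at the transition state of the endo meta path, while C2-C6 stands at 42% of its change in bond order. This one comes to a barrier on the endo meta path of 16.1 kcal/mol in electronic energy above the separated molecules at ωB97M-V/def2-TZVP//B3LYP-D3(BJ)/def2-SVP in the gas phase.

How do the four compare? The series spans a range of 2.1 kcal/mol between the lowest and the highest value of the barrier in electronic energy above the separated molecules at ωB97M-V/def2-TZVP//B3LYP-D3(BJ)/def2-SVP in the gas phase in the series. Set the two endo structures side by side: the barrier in electronic energy above the separated molecules at ωB97M-V/def2-TZVP//B3LYP-D3(BJ)/def2-SVP in the gas phase of the endo meta path and that of the endo ortho path lie 0.3 kcal/mol apart, which counts as about the same. The endo ortho path and the endo meta path lie too close to name a winner.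

What does the change of shape do within the ortho connection? Here the barrier in electronic energy above the separated molecules at ωB97M-V/def2-TZVP//B3LYP-D3(BJ)/def2-SVP in the gas phase on the endo ortho path, 15.8 kcal/mol, is lower than that on the exo ortho path, 17.9 kcal/mol. Across both the shape and the connection, from the exo meta path to the endo ortho path the barrier in electronic energy above the separated molecules at ωB97M-V/def2-TZVP//B3LYP-D3(BJ)/def2-SVP in the gas phase goes down by 1.1 kcal/mol, from 16.9 kcal/mol to 15.8 kcal/mol.

What do the products come to? The exo shapes show a reaction energy on the exo ortho path of -47.8 kcal/mol in electronic energy between the separate, relaxed molecules of the two sides at ωB97M-V/def2-TZVP//B3LYP-D3(BJ)/def2-SVP in the gas phase and a reaction energy on the exo meta path of -46.7 kcal/mol in electronic energy between the separate, relaxed molecules of the two sides at ωB97M-V/def2-TZVP//B3LYP-D3(BJ)/def2-SVP in the gas phase. The endo shapes show a reaction energy on the endo ortho path of -46.5 kcal/mol in electronic energy between the separate, relaxed molecules of the two sides at ωB97M-V/def2-TZVP//B3LYP-D3(BJ)/def2-SVP in the gas phase and a reaction energy on the endo meta path of -46.8 kcal/mol in electronic energy between the separate, relaxed molecules of the two sides at ωB97M-V/def2-TZVP//B3LYP-D3(BJ)/def2-SVP in the gas phase.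

What charge does the carbon with the formyl group carry at each saddle point? The exo shapes show C4 with a charge of -0.22 e at the transition state of the exo ortho path and C4 with a charge of -0.21 e at the transition state of the exo meta path. The endo shapes show C4 with a charge of -0.20 e at the transition state of the endo ortho path and C4 with a charge of -0.19 e at the transition state of the endo meta path.

Which of the new bonds has come further? For the ortho connection, C9-C6 is further along than C2-C4 at the transition state of the exo ortho path, and at the transition state of the endo ortho path, C9-C6 is further along than C2-C4. For the meta connection, at the transition state of the exo meta path, C2-C6 is further along than C9-C4. As for the place of these structures along the way from the separate molecules to the ring, the transition state is early in all four paths.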